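Student: If a paper quotes a barrier for this hydrogen shift, how far does the number depend on the level at which it was obtained?

Tutor: Let us begin with the structures. The reactant `CNC(=O)[C@H:6]1[CH:5]=[CH:7][CH:4]=[CH:9]1` is a five-membered carbon ring with two double bonds. C6 is the one saturated ring carbon, and it carries both H6 and the methylamide group through the carbonyl carbon. Its ring neighbours are C5 and C9, each the end of a double bond. In the product `CNC(=O)[C:6]1=[CH:5][CH:7]=[CH:4][CH2:9]1` the hydrogen sits on C9, next door to where it started. The bond H6-C6 breaks and the bond H6-C9 forms. The ring has to redraw itself around that move. C6-C5 rises to a double bond, and so does C7-C4. C5-C7 drops to a single bond, and C4-C9 does likewise. The amide group now stands on a doubly bonded carbon, and C9 has become the saturated ring position.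

One hydrogen changes its partner, and every other atom keeps its neighbours. The saddle point and the minima on both sides were optimised at B3LYP-D3(BJ)/def2-SVP, and the other levels are single points on those geometries. Two questions are open. How high is the climb at each level? And how does each of these numbers stand against the geometry's own level?

One convention before any energy: unless something else is named, an energy here is an electronic energy at B3LYP-D3(BJ)/def2-SVP in the gas phase, and a barrier is counted from the reactant at its lowest located minimum. For the hydrogen on its way from C6 to C9, the optimisation's own level yields a 22.9 kcal/mol barrier in electronic energy above the reactant at its lowest located minimum at B3LYP-D3(BJ)/def2-SVP in the gas phase. On the same geometries comes a 25.5 kcal/mol barrier in electronic energy above the reactant at its lowest located minimum at B3LYP-D3(BJ)/6-31G(d)//B3LYP-D3(BJ)/def2-SVP in the gas phase. Turning to the next family of levels, again on the same geometries, the calculation returns a 23.6 kcal/mol barrier in electronic energy above the reactant at its lowest located minimum at M06-2X/6-31G(d)//B3LYP-D3(BJ)/def2-SVP in the gas phase. Its partner has a 22.8 kcal/mol barrier in electronic energy above the reactant at its lowest located minimum at M06-2X/6-311+G(d,p)//B3LYP-D3(BJ)/def2-SVP in the gas phase.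

Now the shifts, in the same order. Going from B3LYP-D3(BJ)/def2-SVP to B3LYP-D3(BJ)/6-31G(d)//B3LYP-D3(BJ)/def2-SVP, in electronic energy in the gas phase, raises the barrier, counted from the reactant at its lowest located minimum, by 2.6 kcal/mol. Going from B3LYP-D3(BJ)/def2-SVP to M06-2X/6-31G(d)//B3LYP-D3(BJ)/def2-SVP, in electronic energy in the gas phase, moves the barrier, counted from the reactant at its lowest located minimum, by 0.7 kcal/mol, which counts as about the same. Going from B3LYP-D3(BJ)/def2-SVP to M06-2X/6-311+G(d,p)//B3LYP-D3(BJ)/def2-SVP, in electronic energy in the gas phase, moves the barrier, counted from the reactant at its lowest located minimum, by 0.1 kcal/mol, which counts as about the same.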